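Exam question: for the step `c1cc(/[CH:11]=[CH:1]/[CH:10]=[CH:7]\[CH:5]=[CH:8]/[CH:9]=[CH2:2])co1>>c1cc([C@@H:11]2[CH2:2]\[CH:9]=[CH:8]/[CH:5]=[CH:7]\[CH:10]=[CH:1]/2)co1`, how high is the barrier at each level of theory, and how far does each barrier stand from the barrier at the level that supplied the geometries?

One new bond has to be made: C2-C11 forms between the two ends of the chain and closes a ring of eight carbon atoms. No bond breaks in the drawing. C2-C9, C8-C5, C7-C10 and C1-C11 each drop to a single bond. C9-C8, C5-C7 and C10-C1 each rise to a double bond. The five-membered oxygen ring stays on C11 as a substituent.

The step drawn here, read from left to right, is an 8 pi electrocyclic ring closure of an octatetraene.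

The barrier is counted from the lowest conformer of the tetraene; the reactant end of the computed path is a coiled form of the chain that lies above that conformer, so a height counted from that end is smaller and is not the barrier of the reaction.

The saddle point and the minima on both sides were optimised at B3LYP-D3(BJ)/def2-SVP, and every other level is a single point on those geometries. How high is the barrier at each level? What reaction energy does each level give? The level is B3LYP-D3(BJ)/def2-SVP in the gas phase, the energies are given in electronic energy and a barrier is counted from the reactant at its lowest located minimum, unless something else is named.

In the calculation, the geometry's own level gives a barrier of 13.5 kcal/mol at B3LYP-D3(BJ)/def2-SVP in the gas phase, in electronic energy, above the reactant at its lowest located minimum. The first single point omits the dispersion correction and gives a barrier of 19.0 kcal/mol at B3LYP/def2-SVP//B3LYP-D3(BJ)/def2-SVP in the gas phase, in electronic energy, above the reactant at its lowest located minimum. The next one keeps that correction, takes another basis set and gives a barrier of 14.9 kcal/mol at B3LYP-D3(BJ)/def2-TZVP//B3LYP-D3(BJ)/def2-SVP in the gas phase, in electronic energy, above the reactant at its lowest located minimum. A different functional with its own basis set gives a barrier of 15.1 kcal/mol at M06-2X/6-311+G(d,p)//B3LYP-D3(BJ)/def2-SVP in the gas phase, in electronic energy, above the reactant at its lowest located minimum. A further functional, taken with each of two basis sets, gives a barrier of 14.6 kcal/mol at ωB97X-D/def2-SVP//B3LYP-D3(BJ)/def2-SVP in the gas phase, in electronic energy, above the reactant at its lowest located minimum, and then a barrier of 16.5 kcal/mol at ωB97X-D/def2-TZVP//B3LYP-D3(BJ)/def2-SVP in the gas phase, in electronic energy, above the reactant at its lowest located minimum.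

Now the reaction energies, in the same order of levels. The geometry's own level gives a reaction energy of -4.1 kcal/mol at B3LYP-D3(BJ)/def2-SVP in the gas phase, in electronic energy, between the reactant and the product, each at its lowest located minimum. The two single points that come next give a reaction energy of 1.7 kcal/mol at B3LYP/def2-SVP//B3LYP-D3(BJ)/def2-SVP in the gas phase, in electronic energy, between the reactant and the product, each at its lowest located minimum and a reaction energy of -0.8 kcal/mol at B3LYP-D3(BJ)/def2-TZVP//B3LYP-D3(BJ)/def2-SVP in the gas phase, in electronic energy, between the reactant and the product, each at its lowest located minimum. The different functional gives a reaction energy of -8.8 kcal/mol at M06-2X/6-311+G(d,p)//B3LYP-D3(BJ)/def2-SVP in the gas phase, in electronic energy, between the reactant and the product, each at its lowest located minimum. The further functional gives a reaction energy of -12.1 kcal/mol at ωB97X-D/def2-SVP//B3LYP-D3(BJ)/def2-SVP in the gas phase, in electronic energy, between the reactant and the product, each at its lowest located minimum, and then a reaction energy of -8.4 kcal/mol at ωB97X-D/def2-TZVP//B3LYP-D3(BJ)/def2-SVP in the gas phase, in electronic energy, between the reactant and the product, each at its lowest located minimum.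

How far does each barrier stand from that of the geometry's own level? Beginning with the level that omits the dispersion correction, from B3LYP-D3(BJ)/def2-SVP to B3LYP/def2-SVP//B3LYP-D3(BJ)/def2-SVP the barrier, counted from the reactant at its lowest located minimum, rises by 5.5 kcal/mol; both barriers are in electronic energy in the gas phase. With the correction kept and the basis set changed, from B3LYP-D3(BJ)/def2-SVP to B3LYP-D3(BJ)/def2-TZVP//B3LYP-D3(BJ)/def2-SVP the barrier, counted from the reactant at its lowest located minimum, rises by 1.4 kcal/mol; both barriers are in electronic energy in the gas phase. For the different functional, from B3LYP-D3(BJ)/def2-SVP to M06-2X/6-311+G(d,p)//B3LYP-D3(BJ)/def2-SVP the barrier, counted from the reactant at its lowest located minimum, rises by 1.6 kcal/mol; both barriers are in electronic energy in the gas phase. For the further functional on its first basis set, from B3LYP-D3(BJ)/def2-SVP to ωB97X-D/def2-SVP//B3LYP-D3(BJ)/def2-SVP the barrier, counted from the reactant at its lowest located minimum, rises by 1.1 kcal/mol; both barriers are in electronic energy in the gas phase. On its second basis set, from B3LYP-D3(BJ)/def2-SVP to ωB97X-D/def2-TZVP//B3LYP-D3(BJ)/def2-SVP the barrier, counted from the reactant at its lowest located minimum, rises by 3.0 kcal/mol; both barriers are in electronic energy in the gas phase.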